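`Cl[C:2]([CH:9]=[CH2:4])=[CH2:5].C1CC1[CH:6]=[O:1]>>Cl[C:2]1=[CH:9][CH2:4][O:1][C@@H:6](C2CC2)[CH2:5]1`

`C[C:2]([CH:9]=[CH2:4])=[CH2:5].C1CC1[CH:6]=[O:1]>>C[C:2]1=[CH:9][CH2:4][O:1][C@H:6](C2CC2)[CH2:5]1`

As drawn, from left to right, either reaction is a hetero-Diels-Alder reaction of a diene with a heterodienophile.

What stays the same in the chloro member and the methyl member is the heterodienophile, cyclopropanecarbaldehyde, and the four-carbon chain of the diene. In each reaction the aldehyde carbon C6 carries a cyclopropyl group and is double-bonded to O1. The diene chain runs through C5, C2, C9 and C4, with double bonds at C5-C2 and C9-C4 joined through the single bond C2-C9. Two bonds form in both reactions: C5-C6 joins one end of the diene to the aldehyde carbon, and C4-O1 joins the other end to the aldehyde oxygen. No bond is broken outright. C5-C2 drops to a single bond, C9-C4 drops to a single bond, C6-O1 drops to a single bond, and C2-C9 rises to a double bond. The group that changes sits on C2: a chlorine atom in the chloro member, a methyl group in the methyl member. C2 is an inner carbon of the diene, belongs to neither new bond, and stands next to C5, an atom of the new bond C5-C6. Each product is a six-membered ring of O1, C6, C5, C2, C9 and C4, with the cyclopropyl group on C6 and the changed group on C2, one carbon of the ring's double bond.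

All barriers here are electronic energies in the gas phase; no structure is optimised anew for either level: the geometries are those of B3LYP-D3(BJ)/def2-SVP; a gap is called only where it is larger than 1.0 kcal/mol; the two barriers have one kind of zero: the separated molecules.

The chloro member's barrier stands at 27.2 kcal/mol and the methyl member's at 28.3 kcal/mol at M06-2X/def2-TZVP, a gap of 1.1 kcal/mol with the chloro member as the lower.

At ωB97M-V/def2-TZVP the barrier is 27.1 kcal/mol for the chloro member and 27.9 kcal/mol for the methyl member; at 0.8 kcal/mol apart the two are too close to call.

The barriers move by -0.1 kcal/mol for the chloro member and by -0.4 kcal/mol for the methyl member between M06-2X/def2-TZVP and ωB97M-V/def2-TZVP; the methyl member's barrier less the chloro member's makes a gap of +1.1 kcal/mol before the change and of +0.8 kcal/mol after, a move of 0.3 kcal/mol.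

Among 527 counted pairs that 530 reactions of the class form, the sizes of the moves have these medians: 0.5 kcal/mol for a barrier, 0.2 kcal/mol for a gap; for eight of ten gaps the move is 0.4 kcal/mol or less; the order that is called at M06-2X/def2-TZVP, in 379 pairs, stands at ωB97M-V/def2-TZVP in 361, is turned round in none and is too close to call in 18; this pair is among those counted.

If a further pair of this class is in question, the gap at ωB97M-V/def2-TZVP is estimated as the gap at M06-2X/def2-TZVP, plus or minus 0.4 kcal/mol in eight cases of ten; the barriers themselves move at least twice as far: 0.5 kcal/mol in the median against 0.2 kcal/mol; these numbers leave aside how near either level comes to the truth.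

Worked on this pair: a move of 0.3 kcal/mol, within the 0.4 kcal/mol that eight of ten keep; and the order that is called at M06-2X/def2-TZVP cannot be called at ωB97M-V/def2-TZVP.

How often such an estimate holds was counted on some computed cases of the class; for further cases it may hold less often.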